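`COC[C:2]#[N+:6][CH-:1][C:9](C)=[O:3]`

C2 bears a methoxymethyl group and is drawn with a triple bond to N6, which holds a formal positive charge. N6 is joined to C1, a carbon with one hydrogen and a formal negative charge. Next to C1 stands C9, the carbonyl carbon of an acetyl group, which carries its methyl group and has O3 as its carbonyl oxygen. The chain of atoms runs from C2 through N6, C1 and C9 to O3, and the methoxymethyl group sits at one end of it. The step as drawn is `COC[C:2]#[N+:6][CH-:1][C:9](C)=[O:3]>>COC[c:2]1[n:6][cH:1][c:9](C)[o:3]1`. The step drawn here, read from left to right, is a ring closure of a C-acyl nitrile ylide to an oxazole.

One bond forms, C2-O3, and the product has a five-membered ring of C2, N6, C1, C9 and O3. The methoxymethyl group stays on C2, the methyl group on C9 and the hydrogen on C1. In the same step, the drawing has C1-C9 gain double-bond character and C9-O3 drop to a single bond. C2-N6, drawn triple on the left, stands in the ring on the right.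

The saddle point of this step and the minima on both sides were optimised at B3LYP-D3(BJ)/def2-SVP, and every other level here is a single point on those structures. Three questions are open. How high is the barrier at the level of the geometry? How far does that number differ at each of the other levels? What does the reaction energy come to at each of them? What follows is electronic energy at B3LYP-D3(BJ)/def2-SVP in the gas phase wherever nothing else is named, with each barrier counted from the reactant at its lowest located minimum.

Start with the level whose name opens as the name of the geometry's own level does. Set against B3LYP-D3(BJ)/def2-SVP, B3LYP/6-31G(d)//B3LYP-D3(BJ)/def2-SVP moves the barrier, counted from the reactant at its lowest located minimum, by 0.1 kcal/mol, which counts as about the same, both in electronic energy in the gas phase. The next two levels carry another functional, first on the basis set of the geometry's own level, then on another one. On the first of them, set against B3LYP-D3(BJ)/def2-SVP, PBE0-D3(BJ)/def2-SVP//B3LYP-D3(BJ)/def2-SVP moves the barrier, counted from the reactant at its lowest located minimum, by 0.2 kcal/mol, which counts as about the same, both in electronic energy in the gas phase. On the second, set against B3LYP-D3(BJ)/def2-SVP, PBE0-D3(BJ)/def2-TZVP//B3LYP-D3(BJ)/def2-SVP moves the barrier, counted from the reactant at its lowest located minimum, by 0.4 kcal/mol, which counts as about the same, both in electronic energy in the gas phase.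

How high, then, is the barrier itself at each level? In the calculation, with the saddle point and the minima on both sides kept as optimised at B3LYP-D3(BJ)/def2-SVP, the barrier in electronic energy above the reactant at its lowest located minimum in the gas phase comes to 3.0 kcal/mol at B3LYP-D3(BJ)/def2-SVP, 2.9 kcal/mol at B3LYP/6-31G(d), 2.8 kcal/mol at PBE0-D3(BJ)/def2-SVP and 2.6 kcal/mol at PBE0-D3(BJ)/def2-TZVP.

The remaining number is the energy between the two ends of the step, `COCC#[N+][CH-]C(C)=O` on one side and `COCc1ncc(C)o1` on the other. For these two molecules the calculation gives a reaction energy of -36.5 kcal/mol in electronic energy between the separate, relaxed molecules of the two sides at B3LYP-D3(BJ)/def2-SVP in the gas phase. Taken in the order used for the barriers, the remaining levels start with a reaction energy of -38.4 kcal/mol in electronic energy between the separate, relaxed molecules of the two sides at B3LYP/6-31G(d)//B3LYP-D3(BJ)/def2-SVP in the gas phase. Next stands a reaction energy of -42.6 kcal/mol in electronic energy between the separate, relaxed molecules of the two sides at PBE0-D3(BJ)/def2-SVP//B3LYP-D3(BJ)/def2-SVP in the gas phase. The series closes with a reaction energy of -42.1 kcal/mol in electronic energy between the separate, relaxed molecules of the two sides at PBE0-D3(BJ)/def2-TZVP//B3LYP-D3(BJ)/def2-SVP in the gas phase.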